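Read from the drawn structures, the diene `[CH2:6]=[CH:2][C:3](=[CH2:9])CC` carries an ethyl group on C3, while C2 bears only hydrogen and the two ends, C6 and C9, are methylene carbons. In the partner `O=C1[CH:1]=[CH:8]C(=O)O1`, C1 and C8 share a double bond inside a five-membered anhydride ring, and each of them sits next to a carbonyl group. The whole change is `CC[C:3]([CH:2]=[CH2:6])=[CH2:9].O=C1OC(=O)[CH:8]=[CH:1]1>>CC[C:3]1=[CH:2][CH2:6][C@H:1]2C(=O)OC(=O)[C@H:8]2[CH2:9]1`. C6-C1 forms and C9-C8 forms, which gives a cyclohexene ring fused to the anhydride ring. C2-C3 rises to a double bond. C6-C2 drops to a single bond, C3-C9 drops to a single bond, and C1-C8 drops to a single bond. At the saddle point the reacting atoms form a ring of six atoms, and the path treated is the exo one.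

The forecaster reasoned that the two carbonyl groups pull electron density from C1 and C8, and that the ethyl group makes the diene a somewhat better donor. It reasoned that such a pairing should add easily, and that a diene without alkyl groups at its ends would meet no further penalty. For the reaction energy, the forecaster argued that trading two pi bonds for two sigma bonds should release much energy.

A convention is needed at this point: barriers are counted from the separated molecules; unless something else is named they are given in electronic energy, in the gas phase, at ωB97M-V/def2-TZVP//B3LYP-D3(BJ)/def2-SVP. For the exo saddle point the calculation gives a 14.3 kcal/mol barrier in electronic energy above the separated molecules at ωB97M-V/def2-TZVP//B3LYP-D3(BJ)/def2-SVP in the gas phase. On the height of the climb, the blind forecast of 15.0 kcal/mol for the barrier in electronic energy above the separated molecules at ωB97M-V/def2-TZVP//B3LYP-D3(BJ)/def2-SVP in the gas phase was 0.7 kcal/mol too high, which counts as a hit. The product side enters with a reaction energy in electronic energy between the separate, relaxed molecules of the two sides at ωB97M-V/def2-TZVP//B3LYP-D3(BJ)/def2-SVP in the gas phase that comes to -47.3 kcal/mol. The blind forecast of -38.0 kcal/mol for the reaction energy in electronic energy between the separate, relaxed molecules of the two sides at ωB97M-V/def2-TZVP//B3LYP-D3(BJ)/def2-SVP in the gas phase was 9.3 kcal/mol too high.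

The same geometries can be evaluated at other levels, and the barrier in electronic energy above the separated molecules in the gas phase, always with the saddle point and the minima on both sides as optimised at B3LYP-D3(BJ)/def2-SVP, comes to 7.5 kcal/mol at B3LYP-D3(BJ)/def2-SVP, 10.5 kcal/mol at B3LYP-D3(BJ)/def2-TZVP, 11.7 kcal/mol at M06-2X/6-311+G(d,p), 13.8 kcal/mol at M06-2X/def2-TZVP and 14.3 kcal/mol at ωB97M-V/def2-TZVP. Taking the geometry's own level as the reference, set against B3LYP-D3(BJ)/def2-SVP, B3LYP-D3(BJ)/def2-TZVP//B3LYP-D3(BJ)/def2-SVP raises the barrier, counted from the separated molecules, by 3.0 kcal/mol, both in electronic energy in the gas phase. With another functional, set against B3LYP-D3(BJ)/def2-SVP, M06-2X/6-311+G(d,p)//B3LYP-D3(BJ)/def2-SVP raises the barrier, counted from the separated molecules, by 4.2 kcal/mol, both in electronic energy in the gas phase. With the other basis set for that functional, set against B3LYP-D3(BJ)/def2-SVP, M06-2X/def2-TZVP//B3LYP-D3(BJ)/def2-SVP raises the barrier, counted from the separated molecules, by 6.3 kcal/mol, both in electronic energy in the gas phase. The medium comes last. Going from the gas phase to the SMD (solvation model based on density) continuum model of toluene at B3LYP-D3(BJ)/def2-SVP, in electronic energy, moves the barrier, counted from the separated molecules, by 0.2 kcal/mol, which counts as about the same. Going from the gas phase to the SMD (solvation model based on density) continuum model of acetonitrile at B3LYP-D3(BJ)/def2-SVP, in electronic energy, moves the barrier, counted from the separated molecules, by 0.9 kcal/mol, which counts as about the same.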